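In `CC(=O)[C:8](C)=[N+:1]=[N-:5].c1coc([C:2]#[N:3])n1>>CC(=O)[C@:8]1(C)[N:1]=[N:5][N:3]=[C:2]1c1ncco1`, two bonds have to be made, C8-C2 and N5-N3, and none has to be broken. The step drawn here, read from left to right, is a 1,3-dipolar cycloaddition of a diazo compound to a nitrile. The diazo compound carries its diazo unit on C8: C8 is double-bonded to N1, which bears the formal positive charge, and N1 is double-bonded to the terminal N5, which bears the formal negative charge. Beyond N1, C8 bears a methyl group and an acetyl group, and it has no hydrogen. The nitrile is a cyano group on an oxazole ring: C2 is triple-bonded to N3 and singly bonded to the ring carbon that lies between the ring oxygen and the ring nitrogen. N3 carries nothing beyond C2. The new bonds join the two ends of the diazo unit to the two atoms of the cyano group: the carbon end C8 bonds to C2, and the nitrogen end N5 bonds to N3. C8-N1 drops to a single bond, and C2-N3 drops to a double bond. N1-N5 is drawn double on both sides of the arrow. The product holds a new five-membered ring of C8, N1, N5, N3 and C2, with three nitrogens in a row and no formal charges. C8 now bears four different groups, the methyl group, the acetyl group, N1 and C2, and is drawn as a single configuration. C2 keeps the oxazole ring as its substituent. Barriers from the separated molecules, in electronic energy, in the gas phase, on geometries optimised at B3LYP-D3(BJ)/def2-SVP. +3.8 kcal/mol: by so much this step's barrier moves from B3LYP-D3(BJ)/def2-SVP, 16.5 kcal/mol, to B3LYP-D3(BJ)/def2-TZVP, 20.3 kcal/mol. The 51 steps of its class computed alike show +3.3 kcal/mol in the median for that change, eight of ten between +2.4 kcal/mol and +7.0 kcal/mol: this step lies inside that span. For a next step of this class computed alike: add the class's median to the barrier at B3LYP-D3(BJ)/def2-SVP and allow for 3.7 kcal/mol: in eight of ten or more of these steps the sum lay that near the barrier at B3LYP-D3(BJ)/def2-TZVP. For this step the sum is 19.8 kcal/mol and the barrier at B3LYP-D3(BJ)/def2-TZVP 20.3 kcal/mol: 0.5 kcal/mol apart, within the allowance; with nothing added the two barriers lie 3.8 kcal/mol apart; this step is itself among the 51 steps counted.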